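In `CC(=O)OC[N+:8](=[CH2:4])[CH-:9]/[CH:1]=[CH:7]\[CH3:2]>>CC(=O)OC[N:8]([CH3:4])/[CH:9]=[CH:1]\[CH:7]=[CH2:2]` the bond H2-C4 forms and the bond H2-C2 breaks. H2 starts on C2, the methyl carbon at the end of the chain, and ends on C4, the methylene carbon on N8.

Which other bonds change in the drawing? C2-C7 rises to a double bond, and so does C1-C9. C7-C1 drops to a single bond, and so does N8-C4. In the reactant N8 carries a positive formal charge and C9 a negative one; the product has neither charge. The side chain on N8 that holds the ester group stays as drawn.

The step drawn here, read from left to right, is a [1,6] shift of hydrogen from a methyl group, cis to the dipole on the far carbon of the vinyl group, to the methylene end of a vinyl azomethine ylide, giving an N-methyl-1-aminodiene.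

Where were the structures found? The saddle point and the minima on both sides were optimised at B3LYP-D3(BJ)/def2-SVP in the gas phase. Every other level below is a single point on those structures.

How high is the barrier to carrying H2 from C2 to C4, and where does the product lie? Energies are given in electronic energy at B3LYP-D3(BJ)/def2-SVP in the gas phase and a barrier is counted from the reactant at its lowest located minimum, unless something else is named. The calculation assigns the step a barrier that comes to 4.6 kcal/mol above the reactant at its lowest located minimum, in electronic energy at B3LYP-D3(BJ)/def2-SVP in the gas phase. For the step as a whole it finds a reaction energy that comes to -27.4 kcal/mol between the reactant and the product, each at its lowest located minimum, in electronic energy at B3LYP-D3(BJ)/def2-SVP in the gas phase.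

What happens when the basis set alone is exchanged? That question leads to B3LYP-D3(BJ)/6-31G(d). This single point yields a barrier that comes to 4.6 kcal/mol above the reactant at its lowest located minimum, in electronic energy at B3LYP-D3(BJ)/6-31G(d)//B3LYP-D3(BJ)/def2-SVP in the gas phase. Beside it stands a reaction energy that comes to -28.8 kcal/mol between the reactant and the product, each at its lowest located minimum, in electronic energy at B3LYP-D3(BJ)/6-31G(d)//B3LYP-D3(BJ)/def2-SVP in the gas phase. Set against B3LYP-D3(BJ)/def2-SVP, B3LYP-D3(BJ)/6-31G(d)//B3LYP-D3(BJ)/def2-SVP moves the barrier, counted from the reactant at its lowest located minimum, by 0.0 kcal/mol: the two values count as about the same; both barriers are in electronic energy in the gas phase.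

What happens when that basis set stays and the dispersion term is dropped? The level for this question is B3LYP/6-31G(d). Its single point yields a barrier that comes to 6.9 kcal/mol above the reactant at its lowest located minimum, in electronic energy at B3LYP/6-31G(d)//B3LYP-D3(BJ)/def2-SVP in the gas phase. Beside it stands a reaction energy that comes to -28.0 kcal/mol between the reactant and the product, each at its lowest located minimum, in electronic energy at B3LYP/6-31G(d)//B3LYP-D3(BJ)/def2-SVP in the gas phase. Set against B3LYP-D3(BJ)/def2-SVP, B3LYP/6-31G(d)//B3LYP-D3(BJ)/def2-SVP raises the barrier, counted from the reactant at its lowest located minimum, by 2.3 kcal/mol; both barriers are in electronic energy in the gas phase.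

One level remains, with a different functional and a different basis set. How high is the barrier there? This last single point yields a barrier that comes to 7.1 kcal/mol above the reactant at its lowest located minimum, in electronic energy at M06-2X/def2-TZVP//B3LYP-D3(BJ)/def2-SVP in the gas phase. For the step as a whole there is a reaction energy that comes to -29.6 kcal/mol between the reactant and the product, each at its lowest located minimum, in electronic energy at M06-2X/def2-TZVP//B3LYP-D3(BJ)/def2-SVP in the gas phase. Set against B3LYP-D3(BJ)/def2-SVP, M06-2X/def2-TZVP//B3LYP-D3(BJ)/def2-SVP raises the barrier, counted from the reactant at its lowest located minimum, by 2.5 kcal/mol; both barriers are in electronic energy in the gas phase.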